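How high is the barrier of this step, and which of its several numbers do I quote?

Let us start patiently from the drawing: `COC(=O)[C@H]1[C@H](C(C)=O)[C@@:9]2(C)[N:8]=[N:6][C@@H:5]1[N:4]=[N:1]2>>COC(=O)[C@H]1[C@H](C(C)=O)[C:9](C)=[N:8][N:6]=[CH:5]1.[N:4]#[N:1]`. C9 carries a methyl group, and the ring carbon next to it carries the acetyl group. C5 carries a hydrogen, and the ring carbon next to it carries the ester group. Two nitrogen-nitrogen double bonds link C9 to C5, one through N8 and N6, the other through N1 and N4.

As drawn, from left to right, this step is a retro-Diels-Alder loss of dinitrogen from the bicyclic adduct of an azine and an alkene.

Two bonds break, C9-N1 and N4-C5, and N1 and N4 leave as dinitrogen. C9-N8 rises to a double bond, C5-N6 rises to a double bond, and N6-N8 drops to a single bond.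

The forecaster reasoned that the bridge was preorganized to depart and that the orbital picture was allowed. Such a step should have a low barrier. It reasoned that the triple bond of dinitrogen, relief in the bicyclic skeleton and a gain of conjugation should make the step strongly downhill.

Before any energy, you need the convention behind it. Energies are given in electronic energy at ωB97M-V/def2-TZVP//B3LYP-D3(BJ)/def2-SVP in the gas phase, unless something else is named, and a barrier is counted from the reactant at its lowest located minimum. For this saddle point the calculation finds a barrier in electronic energy above the reactant at its lowest located minimum at ωB97M-V/def2-TZVP//B3LYP-D3(BJ)/def2-SVP in the gas phase that comes to 12.2 kcal/mol. The blind forecast of 12.0 kcal/mol for the barrier in electronic energy above the reactant at its lowest located minimum at ωB97M-V/def2-TZVP//B3LYP-D3(BJ)/def2-SVP in the gas phase was 0.2 kcal/mol too low, which counts as a hit.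

You asked which number to quote. Let us walk through the kinds of energy, one at a time. With zero-point energy we have a barrier in electronic energy with zero-point energy above the reactant at its lowest located minimum at ωB97M-V/def2-TZVP//B3LYP-D3(BJ)/def2-SVP in the gas phase that comes to 10.4 kcal/mol. Enthalpy comes next, with a barrier in enthalpy above the reactant at its lowest located minimum at ωB97M-V/def2-TZVP//B3LYP-D3(BJ)/def2-SVP in the gas phase that comes to 10.6 kcal/mol. Free energy then gives a barrier in free energy (harmonic, 1 atm) above the reactant at its lowest located minimum at ωB97M-V/def2-TZVP//B3LYP-D3(BJ)/def2-SVP in the gas phase that comes to 10.1 kcal/mol. Grimme's treatment of the low modes gives a barrier in free energy (low modes after Grimme, 1 atm) above the reactant at its lowest located minimum at ωB97M-V/def2-TZVP//B3LYP-D3(BJ)/def2-SVP in the gas phase that comes to 10.1 kcal/mol.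

A standard state is the reference concentration or pressure to which every species in a free energy is referred. On the molar standard state we find a barrier in free energy (harmonic, 1 M) above the reactant at its lowest located minimum at ωB97M-V/def2-TZVP//B3LYP-D3(BJ)/def2-SVP in the gas phase that comes to 10.1 kcal/mol. With the molar standard state and the Grimme low modes, the figure is a barrier in free energy (low modes after Grimme, 1 M) above the reactant at its lowest located minimum at ωB97M-V/def2-TZVP//B3LYP-D3(BJ)/def2-SVP in the gas phase that comes to 10.1 kcal/mol.

One question remains: from where is the count made? The minimum at the reactant end of the path is a starting point of its own, and from it the calculation reaches a barrier in electronic energy above the minimum at the reactant end of the path at ωB97M-V/def2-TZVP//B3LYP-D3(BJ)/def2-SVP in the gas phase that comes to 12.2 kcal/mol.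

Finally, where does the step lead? The path ends with a -40.1 kcal/mol reaction energy in electronic energy between the minima at the two ends of the path at ωB97M-V/def2-TZVP//B3LYP-D3(BJ)/def2-SVP in the gas phase. Beside it stands a -38.2 kcal/mol reaction energy in electronic energy between the minima at the two ends of the path at B3LYP-D3(BJ)/def2-SVP in the gas phase. Next comes a -38.1 kcal/mol reaction energy in electronic energy between the separate, relaxed molecules of the two sides at ωB97M-V/def2-TZVP//B3LYP-D3(BJ)/def2-SVP in the gas phase. The blind forecast of -48.0 kcal/mol for the reaction energy in electronic energy between the separate, relaxed molecules of the two sides at ωB97M-V/def2-TZVP//B3LYP-D3(BJ)/def2-SVP in the gas phase was 9.9 kcal/mol too low.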